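The structures of `[CH3:1][OH:5].N#CC/[N:2]=[CH:7]/c1ccccc1>>[CH2:1]=[O:5].N#CC[NH:2][CH2:7]c1ccccc1` show what sits at each reacting atom: in the imine `N#CC/[N:2]=[CH:7]/c1ccccc1`, C7 carries a phenyl ring and one hydrogen, and N2 carries a methylene group that ends in a cyano group; in methanol, `[CH3:1][OH:5]`, C1 carries three hydrogens and O5 carries one. As drawn, from left to right, this step is an uncatalysed transfer of two hydrogens from an alcohol to an imine.

The two hydrogens that change partners are named after the atoms they start on. H1 stands on the carbon C1 of methanol, and H5 stands on its oxygen O5. The reacting part of the imine is the double bond C7-N2, with carbon at one end and nitrogen at the other. H1 passes from carbon to carbon: H1-C1 breaks and H1-C7 forms. H5 passes from oxygen to nitrogen: O5-H5 breaks and H5-N2 forms. Each end of the imine double bond therefore receives one hydrogen, and each of the two heavy atoms at the reacting end of methanol gives one up. C1-O5 rises to a double bond, and C7-N2 drops to a single bond. The phenyl ring, the methylene group and the cyano group hold none of the bonds that change. The products are formaldehyde, `[CH2:1]=[O:5]`, in which C1 keeps its two remaining hydrogens and is now doubly bonded to O5, and the secondary amine `N#CC[NH:2][CH2:7]c1ccccc1`, in which N2 now bears the former H5 and C7 now bears the former H1 beside its original hydrogen.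

Both barriers are electronic energies in the gas phase, counted from the separated molecules, on geometries from B3LYP-D3(BJ)/def2-SVP. This step's barrier reads 21.6 kcal/mol at B3LYP-D3(BJ)/def2-SVP and 27.4 kcal/mol at B3LYP-D3(BJ)/def2-TZVP, a move by +5.8 kcal/mol. Its class, 76 steps computed alike, has a median of +5.8 kcal/mol for that change, with eight of ten from +5.0 kcal/mol to +6.8 kcal/mol: this step lies inside that span. Add the class's median to a barrier at B3LYP-D3(BJ)/def2-SVP: in eight of ten or more of these steps the sum lay within 1.0 kcal/mol of the barrier at B3LYP-D3(BJ)/def2-TZVP; on a next step of the class allow for as much. For this step the sum is 27.4 kcal/mol and the barrier at B3LYP-D3(BJ)/def2-TZVP 27.4 kcal/mol: 0.0 kcal/mol apart, within the allowance; with nothing added the two barriers lie 5.8 kcal/mol apart; this step is itself among the 76 steps counted.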